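Swap the chlorine on this ester-bearing alkene for fluorine: how far does the barrier of the ring closure move?

Both reactions start from the same diene, `C=CC(=C)F`. The alkene partner is `C=C(Cl)C(=O)OC` in the chloro member and `C=C(F)C(=O)OC` in the fluoro member. The chloro reaction, with its atoms labelled, is `F[C:7]([CH:3]=[CH2:1])=[CH2:9].COC(=O)[C:5](Cl)=[CH2:6]>>COC(=O)[C@@:5]1(Cl)[CH2:9][C:7](F)=[CH:3][CH2:1][CH2:6]1`. Two new bonds close the ring: C1-C6 and C9-C5. C3-C7 rises to a double bond. C1-C3 drops to a single bond, C7-C9 drops to a single bond, and C6-C5 drops to a single bond. The halogen stands on C5, directly on an atom that gains a bond, right beside the ester group. Everything else in the two reactions is identical.

That leaves three things to settle. What happens to the barrier? What happens at the new bond on the halogen-bearing carbon? And what charge does that carbon carry on the way over?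

Start with the energy. Unless something else is named, an energy here is an electronic energy at ωB97M-V/def2-TZVP on geometries from B3LYP-D3(BJ)/def2-SVP in the gas phase, and a barrier is counted from the separated molecules. In the calculation, from the fluoro member to the chloro member the barrier in electronic energy above the separated molecules at ωB97M-V/def2-TZVP//B3LYP-D3(BJ)/def2-SVP in the gas phase goes down by 1.5 kcal/mol, from 19.9 kcal/mol to 18.4 kcal/mol.

Now the transition states, member by member. For what comes next, the charges are IAO charges and the bond orders are of Wiberg's kind, in the IAO basis, at B3LYP-D3(BJ)/def2-SVP. C9-C5 is the new bond that reaches the halogen-bearing carbon, and C1-C6 closes at the other alkene carbon. Which of the two has come further in the chloro member? C1-C6 is further along than C9-C5 at the transition state of the chloro member. How do the two members compare on the progress of the new bonds and on the diene ends C1 and C9? The two members are about the same in the mean share of their change in bond order that the two forming bonds have made, the charge on C1 and the charge on C9, all at the transition state. How evenly do the bonds change in each member? Here, the synchronicity at the transition state of the fluoro member, 0.72, is larger than that at the transition state of the chloro member, 0.65. And where on the path does this point lie? The transition state is early in both members.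

Next, the alkene carbons, beginning with the one that holds the halogen. What charge sits on C5? The charge on C5 at the transition state of the chloro member, -0.07 e, is more negative than that at the transition state of the fluoro member, 0.23 e. And on its neighbour C6? The charge on C6 at the transition state of the chloro member, -0.25 e, is more positive than that at the transition state of the fluoro member, -0.29 e.

Where does the step end? Each product is a ring of six carbons, with a fluorine on C7 and both the halogen and the ester group on C5. The reaction energy in electronic energy between the separate, relaxed molecules of the two sides at ωB97M-V/def2-TZVP//B3LYP-D3(BJ)/def2-SVP in the gas phase for the fluoro member, -49.2 kcal/mol, and that for the chloro member, -49.1 kcal/mol, are about the same.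

Back at the barrier, the barrier in electronic energy above the separated molecules at B3LYP-D3(BJ)/def2-SVP in the gas phase for the chloro member, 10.9 kcal/mol, is lower than that for the fluoro member, 12.6 kcal/mol.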